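We start at the reactant end of the path, where every bond still stands as drawn: `C=CC[N+:1](=[CH2:4])[O-:5].CO/[CH:7]=[CH:9]/C>>C=CC[N:1]1[CH2:4][C@@H:7](OC)[C@H:9](C)[O:5]1`. As drawn, from left to right, this step is a 1,3-dipolar cycloaddition of a nitrone to an alkene.

Take the nitrone, `C=CC[N+:1](=[CH2:4])[O-:5]`, on its own. Its reacting stretch is three atoms long: C4, a methylene end, is double-bonded to N1, and N1 is single-bonded to O5. N1 carries the formal positive charge and O5 the formal negative one. C4 bears two hydrogens and nothing else besides N1. The third substituent on N1 is an allyl group, joined through its methylene carbon. The terminal double bond of that group comes through into the product as drawn, untouched by this step.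

Now the alkene, `C/[CH:9]=[CH:7]/OC`. Its double bond runs between C7 and C9, and each of these two carbons carries one hydrogen and one group. C7 bears the methoxy group, attached through its oxygen. C9 bears a methyl group. The two groups stand trans across the double bond as drawn.

Reading across to the product, `C=CC[N:1]1[CH2:4][C@@H:7](OC)[C@H:9](C)[O:5]1`, the new connections are plain. C4-C7 forms, joining the methylene end of the nitrone to the carbon with the methoxy group. O5-C9 forms, joining the nitrone oxygen to the carbon with the methyl group. C4-N1 drops to a single bond, and C7-C9 drops to a single bond. Two bonds form, nothing in the drawing breaks outright, and N1 and O5 stay joined. The formal charges on N1 and O5 are gone in the product.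

The product is a single five-membered ring, running N1, C4, C7, C9, O5 and closing on N1. The allyl group stays on N1, the methoxy group on C7 and the methyl group on C9. Both C7 and C9 are drawn as stereocentres in the product. At the transition state the reacting atoms form a ring of five atoms, and the shape is endo. Endo and exo go by the alkene's methyl group here, and not by its ether group. How far along the path do C4-C7 and O5-C9 stand at that saddle point?

Energies are electronic, at B3LYP-D3(BJ)/def2-SVP in the gas phase, counted from the complex of the two partners; how far a bond has come means the share made of its change in Wiberg bond order between the path's two ends. 21.6 kcal/mol is the barrier, -16.9 kcal/mol the reaction energy. The saddle point has C4-C7 at 2.12 Å (bond order 0.44) and O5-C9 at 2.08 Å (bond order 0.37). There the two forming bonds have come 42% of their way on the mean; in its class, 415 steps computed alike, the median is 39% and eight of ten lie between 30% and 42%: this step lies at the upper edge of that span, within a point of its end. Halved at the median of their reaction energies, -20.9 kcal/mol, these steps show a median of 37% at the saddle points of the more downhill half and of 41% in the other half: in this class the bonds have come less far at the saddle points of the more downhill steps; this step is of the less downhill half. Beside two other classes computed alike, from the most downhill on, each with its median reaction energy and the median of how far the bonds have come at its saddle points: a 1,3-dipolar cycloaddition of an azimine to an alkyne, 158 steps: -51.5 kcal/mol, 30%; this step's class, 415 steps: -20.9 kcal/mol, 39%; a [2+2] cycloreversion of a beta-lactam to an alkene and an isocyanate, 34 steps: +13.8 kcal/mol, 66%. In this step's class the bonds have come within 9 points of the class's median in eight of ten or more of the steps: so much to allow for on a next step of the class; less far the more downhill that next step is.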